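What changes, bond by bond, between the two sides of `C/[CH:8]=[CH:3]/[CH:7]=[CH:4]/CO.CCOC(=O)[C:2]#[CH:5]>>CCOC(=O)[C:2]1=[CH:5][C@H:4](CO)[CH:7]=[CH:3][C@@H:8]1C`?

A methyl group sits on C8 and a hydroxymethyl group on C4 of `C/[CH:8]=[CH:3]/[CH:7]=[CH:4]/CO`, the two ends of a diene whose four carbons run C8, C3, C7, C4, with double bonds at C8-C3 and C7-C4. C8 and C4 each carry one hydrogen beside their group, and C3 and C7 carry one hydrogen each. Its partner `CCOC(=O)[C:2]#[CH:5]` is the ethyl ester of a terminal alkyne: the ester group sits on C2, a hydrogen sits on C5, and C2-C5 is the triple bond.

As drawn, from left to right, this step is a Diels-Alder reaction with an alkyne as the dienophile. Turning an acyl group about its bond to the alkyne carbon can give more than one saddle point, and only one of them is given here, so its barrier is not shown to be the lowest; in a check of twelve reactions of ester and ketone alkynes (b3lyp-d3bj with def2-svp, three starts each, one group turned) two or three were found, the next about as high as the lowest on ten.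

The product `CCOC(=O)[C:2]1=[CH:5][C@H:4](CO)[CH:7]=[CH:3][C@@H:8]1C` is a six-membered carbocycle whose ring atoms run C2, C5, C4, C7, C3, C8. Two bonds form: C8-C2 and C4-C5. C8-C3 and C7-C4 each drop to a single bond, and C3-C7 rises to a double bond. C2-C5, a triple bond on the left, is a double bond on the right. No pair of atoms bonded on the left stands apart on the right. On the ring, the ester-bearing C2 is bonded to the methyl-bearing C8, and the hydrogen-bearing C5 to the hydroxymethyl-bearing C4. C4 and C8 are drawn as stereocentres.

Each reaction energy is taken between the separate, relaxed molecules of the two sides; the geometries come from B3LYP-D3(BJ)/def2-SVP and stay the same at both levels; all energies are electronic energies in the gas phase. This step's reaction energy reads -60.7 kcal/mol at B3LYP/def2-SVP and -71.5 kcal/mol at B3LYP-D3(BJ)/def2-SVP, a shift of -10.8 kcal/mol. Over 393 counted steps of this class, the shift has its median at -9.3 kcal/mol; -11.8 kcal/mol to -7.0 kcal/mol holds eight of ten; not among those counted, this step lies inside that span. For a further step of this class, take 9.3 kcal/mol off the value at B3LYP/def2-SVP, and the result estimates that step's reaction energy at B3LYP-D3(BJ)/def2-SVP, with a margin of 2.5 kcal/mol, as far as that span reaches from the median; the margin tells how well the one level can stand in for the other in this class, not how accurate either is. Worked on this step, -60.7 kcal/mol less 9.3 kcal/mol makes -70.0 kcal/mol, against -71.5 kcal/mol at B3LYP-D3(BJ)/def2-SVP; the difference, 1.5 kcal/mol, is inside the margin; taken over unchanged, the value at B3LYP/def2-SVP would lie 10.8 kcal/mol from the one at B3LYP-D3(BJ)/def2-SVP.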